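I take the step as drawn: `FC(F)(F)c1ccc([N+:2](=[CH2:3])[CH-:1]/[CH:9]=[CH:10]\[CH3:7])cc1>>FC(F)(F)c1ccc([N:2]([CH3:3])/[CH:1]=[CH:9]\[CH:10]=[CH2:7])cc1`. H7-C7 has to break. H7-C3 has to form. H7 starts on C7, the methyl carbon, and ends on C3, the methylene end attached to N2. The chain from C3 through N2, C1, C9 and C10 to C7 holds six atoms. I walk along it. C7-C10 rises to a double bond. C10-C9 drops to a single bond. C9-C1 rises to a double bond. N2-C3 drops to a single bond. The formal charges on N2 and C1 are gone on the right-hand side. The aryl ring with its trifluoromethyl group stays on N2 throughout. The step drawn here, read from left to right, is a [1,6] shift of hydrogen from a methyl group, cis to the dipole on the far carbon of the vinyl group, to the methylene end of a vinyl azomethine ylide, giving an N-methyl-1-aminodiene.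

Now I pin down my questions. How high is the saddle point between these two structures? One saddle point can carry several numbers, so which one do I mean by the barrier? Does that number move when I keep the geometries and change the level? Where does the path end?

I fix the convention before I touch an energy: unless something else is named, an energy here is an electronic energy at ωB97M-V/def2-TZVP on geometries from B3LYP-D3(BJ)/def2-SVP in the gas phase and a barrier is counted from the reactant at its lowest located minimum. On that footing, the saddle point stands at a 5.1 kcal/mol barrier in electronic energy above the reactant at its lowest located minimum at ωB97M-V/def2-TZVP//B3LYP-D3(BJ)/def2-SVP in the gas phase.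

That is one number for one saddle point. Next I hold the structures fixed and swap the level. Here, one set of structures, the saddle point and the minima on both sides as optimised at B3LYP-D3(BJ)/def2-SVP, gives a barrier in electronic energy above the reactant at its lowest located minimum in the gas phase of 3.3 kcal/mol at B3LYP-D3(BJ)/def2-SVP, 3.3 kcal/mol at B3LYP-D3(BJ)/6-31G(d), 4.0 kcal/mol at ωB97X-D/6-311+G(d,p) and 5.1 kcal/mol at ωB97M-V/def2-TZVP.

I take the shifts one at a time, each against the level that made the geometries. From B3LYP-D3(BJ)/def2-SVP to B3LYP-D3(BJ)/6-31G(d)//B3LYP-D3(BJ)/def2-SVP the barrier, counted from the reactant at its lowest located minimum, moves by 0.0 kcal/mol: the two values count as about the same; both barriers are in electronic energy in the gas phase. I go on to the next level. From B3LYP-D3(BJ)/def2-SVP to ωB97X-D/6-311+G(d,p)//B3LYP-D3(BJ)/def2-SVP the barrier, counted from the reactant at its lowest located minimum, moves by 0.7 kcal/mol: the two values count as about the same; both barriers are in electronic energy in the gas phase.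

Now the far end of the path. The step shows a reaction energy that comes to -27.5 kcal/mol in electronic energy between the minima at the two ends of the path at B3LYP-D3(BJ)/def2-SVP in the gas phase. The path ends with a reaction energy that comes to -31.5 kcal/mol in electronic energy between the minima at the two ends of the path at ωB97M-V/def2-TZVP//B3LYP-D3(BJ)/def2-SVP in the gas phase.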